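`[CH:8]#[N+:5][S-:2].FC(F)(F)/[N:9]=[CH:6]/c1ccccc1>>FC(F)(F)[N:9]1[CH:8]=[N:5][S:2][C@H:6]1c1ccccc1`

`FC(F)(F)[C:8]#[N+:5][S-:2].FC(F)(F)/[N:9]=[CH:6]/c1ccccc1>>FC(F)(F)[C:8]1=[N:5][S:2][C@H:6](c2ccccc2)[N:9]1C(F)(F)F`

The pair shown is made of two reactions of a single class: from left to right as drawn, a 1,3-dipolar cycloaddition of a nitrile sulfide to an imine each time.

One change separates the two: the group on C8 is a hydrogen atom in the hydrogen member and a trifluoromethyl group in the trifluoromethyl member. Left-hand side, each member: two separate molecules. One is the nitrile sulfide, a three-atom chain C8, N5, S2 with a triple bond between C8 and N5, a formal plus charge on N5 and a formal minus charge on S2. The other is the imine, the same molecule in both members: N9 doubly bonded to C6, with a trifluoromethyl group of its own on N9, and a phenyl ring and a hydrogen atom on C6. Right-hand side, each member: one neutral molecule holding a five-membered ring. Going round that ring: N9, C8, N5, S2, C6, and back to N9. New on the right are two bonds, C8-N9 and S2-C6. Nothing between the labelled atoms is gone outright, but two bonds are drawn with a reduced order: C8-N5 is a double bond on the right, and N9-C6 drops to a single bond. The formal charges on N5 and S2 are gone as well. The changed group stands directly on C8 on both sides, an atom whose bonds change: at the end of the chain on the left, in the ring between N5 and N9 on the right.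

Only the level changes; the reaction energies stay electronic and in the gas phase; the same structures, those optimised at B3LYP-D3(BJ)/def2-SVP, are used at both levels; a difference of 1.0 kcal/mol or less is too close to call; above that, the lower reaction energy is the more negative or less positive one; both reaction energies are defined alike: the difference between the separate, relaxed molecules of the two sides, with the left-hand side subtracted.

The hydrogen member has a reaction energy of -30.4 kcal/mol at B3LYP/def2-SVP, the trifluoromethyl member one of -29.2 kcal/mol; the difference comes to 1.2 kcal/mol, and the lower value belongs to the hydrogen member.

The reaction energies at B3LYP-D3(BJ)/def2-SVP are -38.8 kcal/mol (the hydrogen member) and -39.7 kcal/mol (the trifluoromethyl member), 0.9 kcal/mol from each other: no lower member is named.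

The difference, the trifluoromethyl member's reaction energy less the hydrogen member's, is itself a reaction energy: that of a formal exchange, the trifluoromethyl member's reaction run forwards and the hydrogen member's run backwards.

As the level changes, the hydrogen member's reaction energy shifts by -8.4 kcal/mol, the trifluoromethyl member's by -10.5 kcal/mol; the difference reads +1.2 kcal/mol at B3LYP/def2-SVP and -0.9 kcal/mol at B3LYP-D3(BJ)/def2-SVP and so changes by 2.1 kcal/mol.

In this class, where 67 pairs of 56 reactions are counted, signs aside, the median is 9.8 kcal/mol for a reaction energy's shift and 1.6 kcal/mol for a difference's change, and 2.1 kcal/mol bounds the change in eight pairs out of ten; 47 pairs can be ranked at B3LYP/def2-SVP, and at B3LYP-D3(BJ)/def2-SVP the ranking is unchanged in 39, reversed in 1 and lost, as too close, in 7; this pair was itself counted.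

On a further pair from this class, take the difference as it stands at B3LYP/def2-SVP and use that value at B3LYP-D3(BJ)/def2-SVP: eight pairs out of ten stay within 2.1 kcal/mol; in 39 of the 47 ranked pairs the lower member stays the same; for a single reaction energy the median shift is 9.8 kcal/mol, two times the difference's 1.6 kcal/mol or more; the counts compare one setting with the other and give no verdict on either level.

Held against that rule, this pair's difference changes by 2.1 kcal/mol, within the rule's 2.1 kcal/mol; the ranking that can be given at B3LYP/def2-SVP, with the hydrogen member lower, is too close to call at B3LYP-D3(BJ)/def2-SVP.

How often such an estimate holds was counted on some computed cases of the class; for further cases it may hold less often.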